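What happens, bond by bond, in the step `C=C[C:2](=[O:4])[CH:7](N)[C:1](C)(C)C>>C=C[C:2]1([C:1](C)(C)C)[O:4][CH:7]1N`, and at what cost?

The forecaster thought of a skeletal rearrangement. The forecaster reasoned that the tertiary carbon C1 would migrate from C7 to C2. The forecaster expected O4 to swing over and close a ring onto C7 in the same motion.

The drawn structures give the frame for this. In the reactant, C2 is a carbonyl carbon, double-bonded to O4 and carrying a vinyl group. C7 is bonded to C2 and carries an amino group, one hydrogen and C1, the central carbon of a tertiary butyl group. In the product, C2, O4 and C7 make up a ring of three atoms, and C1 is bonded to C2. So C1-C7 breaks, C1-C2 forms, C7-O4 forms and C2-O4 drops to a single bond, while the vinyl and amino groups stay on the atoms that carried them.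

The forecaster reasoned that the molecule would trade a strong carbon-oxygen double bond for a three-membered ring and a new carbon-carbon single bond. The forecaster judged this exchange to be strongly uphill. A tertiary carbon should tolerate the partial positive charge at the bridging carbon during the shift. The amino group on C7 should donate into the vacancy left by the departing C1 and soften the charge separation. The forecaster concluded that the barrier would reflect the cost of the exchange all the same. The forecaster inferred that such an uphill exchange would give a late transition state lying toward the product. A late transition state should mean that the old C1-C7 bond would be largely gone and stretched. The forecaster expected the new C7-O4 bond to have contracted already to a length only moderately beyond that of a finished carbon-oxygen single bond. The forecaster guessed a definite figure for the barrier and for each of these two distances.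

The energies come next: energies are given in electronic energy at ωB97M-V/def2-TZVP//B3LYP-D3(BJ)/def2-SVP in the gas phase, unless something else is named, and a barrier is counted from the minimum at the reactant end of the path. How high is the climb? The calculation gives a barrier of 57.6 kcal/mol in electronic energy above the minimum at the reactant end of the path at ωB97M-V/def2-TZVP//B3LYP-D3(BJ)/def2-SVP in the gas phase. The blind forecast of 52.0 kcal/mol for the barrier in electronic energy above the minimum at the reactant end of the path at ωB97M-V/def2-TZVP//B3LYP-D3(BJ)/def2-SVP in the gas phase was 5.6 kcal/mol too low. Beside this climb stands a reaction energy of 11.9 kcal/mol in electronic energy between the minima at the two ends of the path at ωB97M-V/def2-TZVP//B3LYP-D3(BJ)/def2-SVP in the gas phase.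

How long is the breaking bond at the saddle point? The path starts with a C1-C7 distance of 1.58 Å at the reactant end of the path. Then comes a C1-C7 distance of 2.48 Å at the transition state. The forecast of 2.15 Å for C1-C7 was 0.33 Å too short.

What of the oxygen closing onto C7? The closing bond of the ring ends up with a C7-O4 distance of 1.45 Å at the product end of the path. Its counterpart on the way there is a C7-O4 distance of 2.29 Å at the transition state. The forecast of 1.92 Å for C7-O4 was 0.37 Å too short.

The third bond remains. The pair C1-C2 shows a C1-C2 distance of 1.89 Å and then a C1-C2 distance of 1.55 Å at the product end of the path.

Distances alone leave the electronic side of the bonds open. To follow the bonds themselves, by bond order is meant the Wiberg bond order in the IAO basis, by charge the IAO charge, at B3LYP-D3(BJ)/def2-SVP. The optimised structure has a bond order of 0.12 for C1-C7 at the transition state, a bond order of 0.55 for C1-C2 and a bond order of 0.17 for C7-O4. The carbonyl bond stands at a bond order of 1.29 for C2-O4.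

As for the course of the step, the path has a single stage. Along the path C1-C7 changes before C1-C2, and along the path C1-C2 changes before C7-O4. In numbers, C1-C7 has made 88% of its change in bond order at the transition state, and C1-C2 has made 58% of its change in bond order. For the ring closure, C7-O4 has made 13% of its change in bond order. The three forming and breaking bonds have made 53% of their change in bond order on average. The blind forecast that the transition state would be late does not hold: the transition state is central.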